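In `N[C@@H:1]1[C:7](=O)[O:5][CH2:8]1>>N[CH:1]=[CH2:8].O=[C:7]=[O:5]`, C1-C7 and C8-O5 break, while C1-C8 and O5-C7 each rise to a double bond. In this step, as in every member of its class, a carbon-carbon bond breaks, a carbon-oxygen bond breaks, a carbon-carbon single bond becomes a double bond and a carbon-oxygen single bond becomes a double bond; the members are steps that start from one molecule, all from two public data sets and recomputed here. Membership goes by the changing bonds and by which of them share an atom, not by what else the molecule bears; the largest member has 9 non-hydrogen atoms. The reactant `N[C@H:1]1[CH2:8][O:5][C:7]1=O` is a neutral lactone with a ring of four atoms: C1, the carbonyl carbon C7, the ring oxygen O5 and the methylene carbon C8. C1 bears a primary amino group and one hydrogen, which makes it the one stereocentre of the molecule. C7 carries a carbonyl oxygen outside the ring, besides its ring bonds to C1 and O5. O5 is bonded to C7 and C8 alone, and C8 bears two hydrogens. The two bonds that break stand opposite each other in the ring and share no atom. Two neutral molecules result, `[CH2:8]=[CH:1]N` and `O=[C:7]=[O:5]`, and neither has a ring. In the enamine `[CH2:8]=[CH:1]N`, a double bond joins C1 and C8; C1 bears the amino group and one hydrogen, and C8 is a methylene end. In carbon dioxide `O=[C:7]=[O:5]`, C7 is doubly bonded to O5 and to the former carbonyl oxygen and is bonded to no carbon. Neither product has a stereocentre. The two barriers told here count from the minimum at the reactant end of the path; in this class one molecule passes through the saddle point; all at B3LYP-D3(BJ)/def2-SVP, geometries and harmonic frequencies too, as an ideal gas at 298.15 K and 1 atm. To the electronic barrier are added the changes in zero-point energy and thermal enthalpy and the entropy term, which is minus the temperature times the change in entropy. For this step the calculation gives 41.1 kcal/mol in electronic energy and 37.9 kcal/mol in free energy: its correction is -3.2 kcal/mol. -0.7 kcal/mol is the entropy term by itself: translation and nearly all rotation of the single molecule carry through to the saddle point unchanged. 90 steps of the class are counted: their median correction is -3.5 kcal/mol, and four of five run from -4.6 kcal/mol to -2.7 kcal/mol; this step's correction lies inside that range. For a further step of the class: its electronic barrier less 3.5 kcal/mol, margin 1.1 kcal/mol: enough in at least four of five counted steps. Applied here the rule yields 37.6 kcal/mol, the calculation 37.9 kcal/mol; that leaves 0.3 kcal/mol, which is inside the margin.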